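`CC(=O)/[CH:8]=[N+:1](/C)[O-:2].COC[CH:6]=[CH2:9]`

What stays the same is the dipole, `CC(=O)/[CH:8]=[N+:1](/C)[O-:2]`, with its acetyl group on C8. It meets an alkene at C6 and C9. I draw the methoxymethyl case: `CC(=O)/[CH:8]=[N+:1](/C)[O-:2].COC[CH:6]=[CH2:9]>>COC[C@H:6]1[O:2][N:1](C)[C@H:8](C(C)=O)[CH2:9]1`. Two bonds form, C8-C9 and O2-C6. C8-N1 drops to a single bond. C9-C6 drops to a single bond too. The product is a five-membered ring holding O2, N1, C8, C9 and C6. All of this is common to both reactions.

Now the one change. The methoxymethyl alkene is `[CH2:9]=[CH:6]COC`. The methoxycarbonyloxy alkene is `[CH2:9]=[CH:6]OC(=O)OC`. The varied group sits directly on C6, an atom that gains a bond. In the methoxymethyl alkene, C6 carries a carbon of the group. In the methoxycarbonyloxy alkene, C6 carries an oxygen of the group.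

What does this swap do to the barrier? What happens at O2-C6, the bond on the changed atom? What happens at C8-C9, on the methylene end? Where does each step end?

I take the barrier now. Unless the sentence names something else, read every energy as electronic energy at ωB97M-V/def2-TZVP on geometries from B3LYP-D3(BJ)/def2-SVP in the gas phase and every barrier as measured from the separated molecules. Each member's transition state is the endo one; the exo paths are not compared here. In the calculation, from the methoxymethyl member to the methoxycarbonyloxy member the barrier in electronic energy above the separated molecules at ωB97M-V/def2-TZVP//B3LYP-D3(BJ)/def2-SVP in the gas phase goes up by 3.6 kcal/mol, from 12.8 kcal/mol to 16.4 kcal/mol.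

Next, the two transition states. The group sits on C6. The bond to ask about now is O2-C6. The bond orders are of Wiberg's kind, in the IAO basis, at B3LYP-D3(BJ)/def2-SVP. Setting the two members side by side, I find that the two members are about the same in the O2-C6 distance and the mean share of their change in bond order that the two forming bonds have made, all at the transition state.

Now C8-C9, on the methylene end. In the optimised structures, C8-C9 at the transition state of the methoxymethyl member, 2.16 Å, is longer than that bond at the transition state of the methoxycarbonyloxy member, 2.12 Å.

How do the two new bonds stand against each other? Looking inside one transition state, I find that C8-C9 and O2-C6 are about equally far along at the transition state of the methoxymethyl member. How evenly do the bonds change in each member? Computed, the synchronicity at the transition state of the methoxycarbonyloxy member, 0.92, is smaller than that at the transition state of the methoxymethyl member, 0.98.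

Where does each step end? I compare the product with the starting molecules. The calculation has it that the reaction energy in electronic energy between the separate, relaxed molecules of the two sides at ωB97M-V/def2-TZVP//B3LYP-D3(BJ)/def2-SVP in the gas phase for the methoxymethyl member, -36.3 kcal/mol, is higher than that for the methoxycarbonyloxy member, -40.1 kcal/mol.

I return to the barrier once more. The barrier in electronic energy above the separated molecules at B3LYP-D3(BJ)/def2-SVP in the gas phase for the methoxymethyl member, 8.5 kcal/mol, is lower than that for the methoxycarbonyloxy member, 10.6 kcal/mol.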